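`Cc1ccc([N+:2]([BH3-:4])=[CH2:5])cc1`

A benzene ring with a methyl group para to N2, the boron atom B4 and the methylene end C5 all sit on N2 in `Cc1ccc([N+:2]([BH3-:4])=[CH2:5])cc1>>Cc1ccc([N:2]([BH2:4])[CH3:5])cc1`. The step drawn here, read from left to right, is a hydride shift from boron to carbon in the Lewis adduct of a borane and an imine. The step starts from the Lewis adduct of the borane and the imine, and the B-N bond stays; the saddle point and the path are computed here for that adduct alone, in the gas phase. B4 carries three hydrogens, H4 among them, and its fourth bond goes to N2, with a formal negative charge on boron. N2 has four bonds as drawn: one to the ring, one to B4 and two to C5, and it carries the formal positive charge. C5 bears two hydrogens and has no bond to any other heavy atom apart from N2. H4 and C5 are separated in the drawing by B4 and N2, so the hydrogen that changes partners starts on one end of a three-atom chain and ends on the other. B4-H4 breaks and H4-C5 forms. C5-N2 drops to a single bond. New in the product is a methyl group on N2, made up of C5 with the former H4 and the two original hydrogens; B4 now bears two hydrogens, and neither B4 nor N2 has a formal charge. One level throughout, B3LYP-D3(BJ)/def2-SVP, gas phase, geometries and harmonic frequencies included; in this class one molecule passes through the saddle point; each barrier is taken from the reactant at its lowest located minimum. Zero-point energy is what a molecule's vibrations keep at absolute zero; a barrier takes in its change from starting point to saddle point. This step has an electronic barrier of 27.2 kcal/mol; with zero-point energy it stands at 25.7 kcal/mol: a correction of -1.5 kcal/mol. Four in five corrections among 108 counted steps of this class fall between -1.7 kcal/mol and -0.9 kcal/mol; the median is -1.4 kcal/mol; the step told here lies inside that range. Taking 1.4 kcal/mol off the electronic barrier of each of these steps gave the one with zero-point energy to within 0.5 kcal/mol in at least four cases in five: the margin to keep. Applied here the rule yields 25.8 kcal/mol, the calculation 25.7 kcal/mol; that leaves 0.1 kcal/mol, which is inside the margin.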